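Before any number is quoted, what do the drawn structures say? The diene `[CH2:9]=[CH:4][C:7](=[CH2:3])Br` carries a bromine on C7, an inner carbon of its four-carbon chain; its two methylene ends are C3, next to the brominated carbon, and C9, next to C4. The alkene `[CH2:1]=[CH:8]C(=O)N(C)C` carries the dimethylamide group on C8, and C1 is its free methylene end. In the product `CN(C)C(=O)[C@@H:8]1[CH2:1][CH2:9][CH:4]=[C:7](Br)[CH2:3]1` a six-membered ring has closed. C9-C1 forms and C3-C8 forms, so the carbon with the amide group is joined to the methylene end beside the brominated carbon. C9-C4, C7-C3 and C1-C8 each drop to a single bond, and C4-C7 rises to a double bond. At the transition state the reacting atoms form a ring of six atoms, with the diene s-cis and the approach exo.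

How high is the saddle point? A sceptic has to ask back: high in what kind of energy, above what, and by which method? The convention comes before the number: unless something else is named, an energy here is an electronic energy at ωB97M-V/def2-TZVP on geometries from B3LYP-D3(BJ)/def2-SVP in the gas phase, and a barrier is counted from the separated molecules. Under that convention the calculation gives a barrier in electronic energy above the separated molecules at ωB97M-V/def2-TZVP//B3LYP-D3(BJ)/def2-SVP in the gas phase that comes to 15.3 kcal/mol.

What happens to this number if the geometries are kept and only the method for the energy is exchanged? Side by side, on the geometries optimised at B3LYP-D3(BJ)/def2-SVP, the saddle point's and those of the minima on both sides, the barrier in electronic energy above the separated molecules in the gas phase comes to 8.8 kcal/mol at B3LYP-D3(BJ)/def2-SVP, 17.5 kcal/mol at B3LYP/6-31G(d), 7.8 kcal/mol at B3LYP-D3(BJ)/6-31G(d), 7.0 kcal/mol at PBE0-D3(BJ)/def2-SVP and 15.3 kcal/mol at ωB97M-V/def2-TZVP.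

How does each stand against the method that produced the geometries? Take the variant with another basis set: in electronic energy in the gas phase, the change from B3LYP-D3(BJ)/def2-SVP to B3LYP-D3(BJ)/6-31G(d)//B3LYP-D3(BJ)/def2-SVP moves the barrier, counted from the separated molecules, by 1.0 kcal/mol, which counts as about the same. Next, the same functional in its plain form: in electronic energy in the gas phase, the change from B3LYP-D3(BJ)/def2-SVP to B3LYP/6-31G(d)//B3LYP-D3(BJ)/def2-SVP raises the barrier, counted from the separated molecules, by 8.7 kcal/mol. Finally, with the other functional, in electronic energy in the gas phase, the change from B3LYP-D3(BJ)/def2-SVP to PBE0-D3(BJ)/def2-SVP//B3LYP-D3(BJ)/def2-SVP lowers the barrier, counted from the separated molecules, by 1.8 kcal/mol.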